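Four bonds are at stake in `C[C@@H:2]([OH:8])[C@@H:9]1O[CH2:6]1>>C[C@@H:2]1[CH2:6]O[C@H:9]1[OH:8]`: C2-C6, O8-C9, C9-C6 and C2-O8. A class here gathers steps in which the same bonds change; in this step a carbon-carbon bond forms, a carbon-oxygen bond forms, a carbon-carbon bond breaks and a carbon-oxygen bond breaks; its fellow members are steps that start from one molecule, from two public data sets, recomputed here. Of a structure only the changing bonds, and which of them have an atom in common, decide on membership; 10 non-hydrogen atoms is the largest member's size.

What is the starting molecule? It is an epoxide: its one ring has three members, C9, C6 and an oxygen atom. C6 is the methylene end of that ring. C9 bears one hydrogen and, outside the ring, a bond to C2. C2 is a chain carbon that carries a methyl group, one hydrogen and the hydroxyl group of O8.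

What has to happen between the labelled atoms? C2-C6 forms and C9-C6 breaks: C6 passes from C9 to C2. O8-C9 forms and C2-O8 breaks: O8 passes from C2 to C9.

What shape do the reacting atoms take at the saddle point? There C2, C6, C9 and O8 form a ring of four atoms.

What is new in the product? It has a four-membered ring of C2, C6, C9 and the former epoxide oxygen. C9 now bears two oxygens, the ring oxygen and the hydroxyl group of O8. C2 now bears C6 in place of the hydroxyl group.

Both barriers are electronic energies in the gas phase, counted from the minimum at the reactant end of the path, on geometries from B3LYP-D3(BJ)/def2-SVP. 94.3 kcal/mol at B3LYP-D3(BJ)/def2-SVP, 99.6 kcal/mol at ωB97M-V/def2-TZVP: this step's barrier moves by +5.3 kcal/mol between the two. That move has a median of +4.9 kcal/mol in its class (95 steps computed alike) and runs from +1.5 kcal/mol to +8.1 kcal/mol in eight of ten: this step lies inside that span. Take the barrier at B3LYP-D3(BJ)/def2-SVP of a next step computed alike and add the median of its class; the barrier at ωB97M-V/def2-TZVP should lie within 3.4 kcal/mol of that: of the steps counted, eight of ten or more bear that out. Taken as it is, this step's barrier at B3LYP-D3(BJ)/def2-SVP misses the one at ωB97M-V/def2-TZVP by 5.3 kcal/mol; the class's median added gives a sum of 99.2 kcal/mol, 0.4 kcal/mol away: within the allowance. The 95 steps counted include this step.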